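The forecaster could see the two drawn molecules, the bonds that change, the level and the medium; it could see no energy, no length and no bond order. The reaction is `COC(=O)[C:8]1=[CH:7]C[CH:1]=[CH:6]1.C[N:4]=[O:5]>>COC(=O)[C:8]1=[CH:6][C@H:1]2C[C@@H:7]1[O:5][N:4]2C`. To name the molecules, partner A is `COC(=O)[C:8]1=[CH:7]C[CH:1]=[CH:6]1`, which bears C1, C6, C7 and C8, and partner B is `C[N:4]=[O:5]`, which bears N4 and O5. In partner A the five-membered ring holds two conjugated double bonds, C1-C6 and C8-C7, joined through C6-C8, and a methylene group links C1 and C7. The ester group stands on C8. In partner B a methyl group sits on N4, which is doubly bonded to O5. The drawn product requires that C1-N4 forms and that C7-O5 forms. In the same step C1-C6 drops to a single bond, C8-C7 drops to a single bond, N4-O5 drops to a single bond, and C6-C8 rises to a double bond. The product is the bridged bicycle `COC(=O)C1=C[C@H]2C[C@@H]1ON2C`. The reacting atoms form a ring of six atoms at the transition state, whose shape is exo.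

The forecaster reasoned that the nitroso group would be a strongly electrophilic partner with its empty orbital weighted toward nitrogen, so that the nitrogen end would engage the diene more closely than the oxygen end. It reasoned that the ester would draw density from the diene terminus beside it, so that C7 should be the poorer nucleophile and would pair with oxygen. The forecaster concluded that both effects would act in one direction, and it expected the carbon-nitrogen contact to be the tighter of the two at the transition state. For the barrier the forecaster argued that a ring-locked diene and a nitroso partner should react readily, but it thought that a plain alkyl nitroso compound would lack acyl activation and that the ester would deactivate the diene somewhat. The forecaster assumed that bringing two molecules into a tight bicyclic arrangement would add an entropic cost to the free energy. The forecaster judged that such an uneven pair of contacts would make the transition state central.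

The geometry of the saddle point comes first. The optimised structure has a C1-N4 distance of 1.84 Å at the transition state, set against a C1-N4 distance of 1.49 Å at the product end of the path. On this contact, the blind forecast of 2.05 Å for C1-N4 at the transition state is 0.21 Å longer than the calculated value. The second new bond is found with a C7-O5 distance of 2.31 Å, and it ends with a C7-O5 distance of 1.44 Å at the product end of the path. The blind forecast of 2.35 Å for C7-O5 at the transition state is 0.04 Å longer than the calculated value and counts as a hit.

How far the bonding has come is the next question, and here by bond order is meant the Wiberg bond order in the IAO basis, by charge the IAO charge, at B3LYP-D3(BJ)/def2-SVP. By this count C1-N4 has covered 58% of the way to its product bond order at the transition state, while C7-O5 has covered 31% of the way to its product bond order. Within the diene the saddle point shows a bond order of 1.29 for C1-C6, a bond order of 1.37 for C8-C7 and a bond order of 1.42 for C6-C8. In the nitroso unit there is a bond order of 1.44 for N4-O5. Averaged over the new bonds, the two forming bonds have made 44% of their change in bond order on average. As to the place of the saddle point on the path, the blind forecast that the transition state would be central holds: the transition state is central.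

Electron flow between the molecules can be read from the fragment charges: partner A has given up 0.21 e of charge at the transition state. The frontier orbitals give the two possible directions, and the gap from the HOMO of partner B to the LUMO of partner A at B3LYP-D3(BJ)/def2-SVP, 4.7 eV, is larger than the gap from the HOMO of partner A to the LUMO of partner B at B3LYP-D3(BJ)/def2-SVP, 4.1 eV.

What remains is the height of the saddle point. For everything that follows, energies are given in free energy (low modes after Grimme, 1 atm) at ωB97M-V/def2-TZVP//B3LYP-D3(BJ)/def2-SVP in the gas phase, unless something else is named, and a barrier is counted from the separated molecules. A split of the electronic barrier into parts is available: the electronic distortion energy of partner A at B3LYP-D3(BJ)/def2-SVP in the gas phase, 21.1 kcal/mol, is larger than that of partner B, 3.9 kcal/mol. Against this cost stands an electronic interaction energy of -11.4 kcal/mol between the two distorted partners at the transition state at B3LYP-D3(BJ)/def2-SVP in the gas phase. The result of the split is a barrier in electronic energy above the separated molecules at B3LYP-D3(BJ)/def2-SVP in the gas phase that comes to 13.5 kcal/mol. For the balance of the whole reaction the computed value is a reaction energy in free energy (low modes after Grimme, 1 atm) between the separate, relaxed molecules of the two sides at ωB97M-V/def2-TZVP//B3LYP-D3(BJ)/def2-SVP in the gas phase that comes to 0.3 kcal/mol. The climb to the saddle point itself comes out as a barrier in free energy (low modes after Grimme, 1 atm) above the separated molecules at ωB97M-V/def2-TZVP//B3LYP-D3(BJ)/def2-SVP in the gas phase that comes to 37.6 kcal/mol. Concerning this height, the blind forecast of 24.0 kcal/mol for the barrier in free energy (low modes after Grimme, 1 atm) above the separated molecules at ωB97M-V/def2-TZVP//B3LYP-D3(BJ)/def2-SVP in the gas phase lies 13.6 kcal/mol under the calculated value.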